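Student: How close can one come to the barrier and the transition-state geometry of this fragmentation from the drawn structures alone?

Let me begin with what the forecaster could see. It had the drawn reaction, `[H]/N=C\[N:8]([CH3:2])[CH2:6]O[C:4](C)=[CH2:9]>>[H]/N=C\[N:8]=[CH2:2].C[C:4]1([CH3:9])O[CH2:6]1`, the list of bonds that change, and the method to be used. It saw no energy, no length and no bond order.

Read the structures yourself. In the reactant `[H]/N=C\[N:8]([CH3:2])[CH2:6]O[C:4](=[CH2:9])C`, N8 carries a methyl group, C2 with H2 on it, and a methylene group, C6. C6 is bound through oxygen to C4, and C4 is doubly bonded to C9. In the products C9-H2 forms and C4-C6 forms, while H2-C2 breaks and C6-N8 breaks. C2-N8 rises to a double bond and C4-C9 drops to a single bond. One product is `[H]/N=C\N=C`; the other, `C[C:4]1([CH3:9])[CH2:6]O1`, is a three-membered ring of C4, C6 and oxygen. The reacting atoms form a ring of six at the transition state.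

Now the forecaster's reasoning. The forecaster judged the hydrogen donor to be a plain methyl group on nitrogen and mistakenly took it to be unactivated, though its C-H bonds are α to that nitrogen. It reasoned, also mistakenly, that C9 would be a poor partner for a hydrogen leaving with some protic character; C9 is in fact the nucleophilic carbon of an enol ether, its usual site of protonation. The forecaster thought that closing the small oxygen ring would be costly, and it thought that the new double bond to nitrogen would be the only compensation. From this it expected a high barrier. The forecaster concluded that the transition state should look like the products. It expected the hydrogen to sit somewhat beyond the middle between C2 and C9, with both of its bonds stretched.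

The energies are electronic energies at B3LYP-D3/TZVP in the gas phase, each side as the set optimised it, each molecule on its own: the energies and the saddle point come from the RGD1 data set, which assigned the saddle point to this reaction with a trained classifier and reports no path followed from it at a DFT level. Ours are the bond orders (Wiberg, IAO basis) and the IAO charges, at B3LYP-D3(BJ)/def2-SVP on the set's geometries.

Take the hydrogen to begin with. The optimised saddle point has a C9-H2 distance of 1.64 Å at the transition state. The forecast of 1.42 Å for C9-H2 is 0.22 Å shorter than the calculated value. On the donor side the same structure shows an H2-C2 distance of 1.19 Å. For this bond, the forecast of 1.38 Å for H2-C2 is 0.19 Å longer than the calculated value.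

The bond orders describe the same picture: C9-H2 has made 25% of its change in bond order, and H2-C2 has made 28% of its change in bond order. The two bonds at C6 come next: C4-C6 has made 54% of its change in bond order, and C6-N8 has made 64% of its change in bond order. Over the whole set, the four forming and breaking bonds have made 43% of their change in bond order on average. On the look of the saddle point: the blind forecast that the transition state would be late does not hold: the saddle point is central.

That leaves the energies. For the two sides, the calculation gives a 29.5 kcal/mol reaction energy. The way back has a reverse barrier of 63.3 kcal/mol above the separate products. In the forward direction the computed result is a barrier above the reactant that comes to 92.8 kcal/mol. The blind forecast of 62.0 kcal/mol for the barrier lies 30.8 kcal/mol under the calculated value.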